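A: Here is the drawing: `C[SiH:1](C)[O:6]/[CH:4]=[CH:5]\[C:8](c1c(F)c(F)c(F)c(F)c1F)=[O:2]>>C[SiH:1](C)[O:2]/[C:8](c1c(F)c(F)c(F)c(F)c1F)=[CH:5]\[CH:4]=[O:6]`. The forecaster's first thought was that silicon would pass from one oxygen to the other in one concerted move, bonded to both oxygens at once at the saddle point. The step drawn here, read from left to right, is a 1,5-shift of a silyl group between the two oxygens of a silyl enol ether of a 1,3-dicarbonyl compound.

B: Read the atoms off the drawing for me.

A: On the left, silicon carries two methyl groups and a hydrogen and sits on O6. O6 is on C4, C4 is doubly bonded to C5, and C5 is joined to C8, which carries the pentafluorophenyl ring and the carbonyl oxygen O2. On the right, silicon sits on O2. So O2-Si1 forms and O6-Si1 breaks. C8-C5 rises to a double bond, C5-C4 drops to a single bond, C4-O6 rises to a double bond, and O2-C8 drops to a single bond.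

B: What did the forecaster make of the ring on C8?

A: The forecaster reasoned that the ring would pull electron density from the carbonyl group and leave O2 a weaker donor toward silicon than a plain ketone oxygen. The forecaster assumed that the two methyl groups and the hydrogen on silicon would pose no obstacle.

B: What would the weaker donor do to the height of the step?

A: It should raise the barrier a little.

B: And the two silicon-oxygen distances at the saddle point?

A: The forecaster expected both to be stretched beyond a normal single bond. The weaker donor should also leave the incoming bond O2-Si1 longer than the departing bond O6-Si1.

B: Where on the path would the saddle point lie?

A: The forecaster expected the product to be slightly less stable, and it reasoned that this would push the transition state toward the product side. It reasoned too that a silyl shift would be fairly symmetric by nature. The forecaster concluded that the position would be central.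

B: Now the calculation. What does the saddle point look like?

A: The optimised structure has a single imaginary frequency of 140i cm-1. The path runs from O6-Si1 at 1.73 Å at the reactant end of the path to O2-Si1 at 1.72 Å at the product end of the path.

B: And the forming bond at the saddle point?

A: The calculation has O2-Si1 at 1.95 Å at the transition state. The forecast of 2.02 Å for O2-Si1 came out 0.07 Å too long, which counts as a hit.

B: The breaking bond?

A: Here the computed structure has O6-Si1 at 1.94 Å. The forecast of 1.93 Å for O6-Si1 came out 0.01 Å too short, which counts as a hit. O2-Si1 at the transition state, 1.95 Å, and O6-Si1, 1.94 Å, are about the same.

B: What does the step cost in energy?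

A: For what comes next, the level is ωB97M-V/def2-TZVP//B3LYP-D3(BJ)/def2-SVP in the gas phase and the energies are given in electronic energy, unless something else is named; a barrier is counted from the reactant at its lowest located minimum. Between the two sides stands a reaction energy of 0.2 kcal/mol in electronic energy between the separate, relaxed molecules of the two sides at ωB97M-V/def2-TZVP//B3LYP-D3(BJ)/def2-SVP in the gas phase. The climb comes out as a barrier in electronic energy above the reactant at its lowest located minimum at ωB97M-V/def2-TZVP//B3LYP-D3(BJ)/def2-SVP in the gas phase that comes to 9.4 kcal/mol. The blind forecast of 20.0 kcal/mol for the barrier in electronic energy above the reactant at its lowest located minimum at ωB97M-V/def2-TZVP//B3LYP-D3(BJ)/def2-SVP in the gas phase came out 10.6 kcal/mol too high.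

B: Now the bonds at the saddle point, one by one.

A: For these, the charges are IAO charges and the bond orders are of Wiberg's kind, in the IAO basis, at B3LYP-D3(BJ)/def2-SVP. The two silicon-oxygen bonds show a bond order of 0.44 for O2-Si1 at the transition state and a bond order of 0.44 for O6-Si1. Along the carbon chain there are a bond order of 1.34 for C8-C5 and a bond order of 1.38 for C5-C4. The two carbon-oxygen bonds show a bond order of 1.44 for C4-O6 and a bond order of 1.41 for O2-C8.

B: What happens to the charges on the two oxygens?

A: The path opens with O2 with a charge of -0.43 e at the reactant end of the path and O6 with a charge of -0.51 e. Next come O2 with a charge of -0.45 e at the transition state and O6 with a charge of -0.45 e.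

B: So where does the saddle point stand on the path?

A: Counted by bond order, O2-Si1 stands at 61% of its change in bond order, and O6-Si1 stands at 37% of its change in bond order. The two forming and breaking bonds have made 49% of their change in bond order on average. The blind forecast that the transition state would be central holds: this is a central transition state.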